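I look at the drawing the forecaster saw: `CC(C)/[CH:3]=[S+:7]/[O-:9].COC(=O)OC[C:5]#[CH:2]>>COC(=O)OC[C:5]1=[CH:2][O:9][S:7][C@H:3]1C(C)C`. The forecaster thought at once of a ring closing in one transition state.

As drawn, from left to right, this step is a 1,3-dipolar cycloaddition of a sulfine (a thiocarbonyl oxide) to an alkyne. Partner A is `CC(C)/[CH:3]=[S+:7]/[O-:9]`, which bears C3, S7 and O9, and partner B is `[CH:2]#[C:5]COC(=O)OC`, which bears C2 and C5.

I read the structures before anything else. Partner A carries an isopropyl group on C3. C3 is drawn double to S7. S7 has the positive charge and O9 the negative one. In partner B, a triple bond joins C5 and C2. C2 is the terminal carbon. C5 bears the methylene group with the carbonate. Two bonds form: C3-C5 and O9-C2. C3-S7 drops to a single bond. C5-C2 is drawn as a double bond in the product. The product ring has five atoms: C5, C2, O9, S7 and C3.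

Now the forecaster's reasoning, step by step. The forecaster reasoned that C3 should be the more nucleophilic end of partner A because C3 should carry the larger coefficient of the filled frontier orbital. It reasoned that C5 would be the more electrophilic alkyne carbon because the methylene group with the carbonate should withdraw weakly. The forecaster concluded that C3-C5 should be the more advanced bond at the transition state. The forecaster expected O9-C2 to be somewhat longer than C3-C5. The forecaster reasoned that the triple bond would have to bend as the ring forms, and that sulfines should be only moderately reactive. The forecaster judged the barrier from those two points and counted it from the complex of the two partners. The forecaster pictured a central transition state with both bonds partly formed.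

I have the forecast in hand. I turn to the calculation and go straight to the saddle point, which has a single imaginary frequency of 426i cm-1. I take the carbon-carbon bond next. The optimised structure has C3-C5 at 2.31 Å at the transition state. The forecast of 2.20 Å for C3-C5 came out 0.11 Å too short, which counts as a hit. The carbon-oxygen bond is my next stop, and here the geometry shows O9-C2 at 2.09 Å. The forecast of 2.35 Å for O9-C2 came out 0.26 Å too long. The finished ring has C3-C5 at 1.52 Å at the product end of the path and O9-C2 at 1.35 Å.

I look at the motion over the saddle. Of the stretching of the two forming bonds in the imaginary mode, C3-C5 makes up 47%.

Lengths alone leave me short, so I fix what a bond order means here: the bond orders are of Wiberg's kind, in the IAO basis and the charges are IAO charges, at B3LYP-D3(BJ)/def2-SVP. The new bonds carry C3-C5 with a bond order of 0.31 at the transition state and O9-C2 with a bond order of 0.33. Beside them I read C3-S7 with a bond order of 1.37, C5-C2 with a bond order of 2.48 and S7-O9 with a bond order of 1.15. How far has each new bond come? C3-C5 has covered 31% of the way to its product bond order, and O9-C2 has covered 29% of the way to its product bond order. The two forming bonds have made 30% of their change in bond order on average. The blind forecast that the transition state would be central does not hold: this is an early transition state.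

Next I compare the orbitals of the two partners. Partner A has the HOMO of partner A at -6.7 eV at B3LYP-D3(BJ)/def2-SVP and the LUMO of partner A at -1.9 eV at B3LYP-D3(BJ)/def2-SVP. Partner B has the HOMO of partner B at -7.7 eV at B3LYP-D3(BJ)/def2-SVP and the LUMO of partner B at 0.3 eV at B3LYP-D3(BJ)/def2-SVP. The gap from the HOMO of partner A to the LUMO of partner B at B3LYP-D3(BJ)/def2-SVP, 6.9 eV, is larger than the gap from the HOMO of partner B to the LUMO of partner A at B3LYP-D3(BJ)/def2-SVP, 5.8 eV.

Now I need energies: energies are given in electronic energy at ωB97M-V/def2-TZVP//B3LYP-D3(BJ)/def2-SVP in the gas phase, unless something else is named, and a barrier is counted from the complex of the two partners. Across the whole step I get a -48.2 kcal/mol reaction energy in electronic energy between the minima at the two ends of the path at ωB97M-V/def2-TZVP//B3LYP-D3(BJ)/def2-SVP in the gas phase. I split the climb into its parts. The electronic distortion energy of partner B at B3LYP-D3(BJ)/def2-SVP in the gas phase, 10.7 kcal/mol, is smaller than that of partner A, 12.1 kcal/mol. The 12.1 kcal/mol of electronic energy to distort partner A, the 10.7 kcal/mol of electronic energy to distort partner B and the electronic interaction energy of -13.1 kcal/mol between them add up to the barrier of 9.7 kcal/mol in electronic energy above the separated molecules at B3LYP-D3(BJ)/def2-SVP in the gas phase. What I came for is a 27.7 kcal/mol barrier in electronic energy above the complex of the two partners at ωB97M-V/def2-TZVP//B3LYP-D3(BJ)/def2-SVP in the gas phase. The blind forecast of 21.0 kcal/mol for the barrier in electronic energy above the complex of the two partners at ωB97M-V/def2-TZVP//B3LYP-D3(BJ)/def2-SVP in the gas phase came out 6.7 kcal/mol too low.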